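Consider `C[c:8]1[n:9][n:6](-c2ccc(Cl)cc2)[c:2](=O)[o:4]1>>C[C:8]#[N+:9][N-:6]c1ccc(Cl)cc1.O=[C:2]=[O:4]`, the 4-chlorophenyl member, and `COC(=O)c1ccc(-[n:6]2[n:9][c:8](C)[o:4][c:2]2=O)cc1>>COC(=O)c1ccc([N-:6][N+:9]#[C:8]C)cc1.O=[C:2]=[O:4]`, the 4-(methoxycarbonyl)phenyl member.

Taken from left to right as drawn, each of the two reactions is a loss of carbon dioxide from a 1,3,4-oxadiazol-2(3H)-one to a nitrile imine.

The single change between the two structures is the group on N6: a 4-chlorophenyl group in the 4-chlorophenyl member, a 4-(methoxycarbonyl)phenyl group in the 4-(methoxycarbonyl)phenyl member. The left-hand side of each reaction is one molecule, a five-membered ring of C8, N9, N6, C2 and O4, with a methyl group on C8 and a doubly bonded oxygen outside the ring on C2. The right-hand side is two molecules: carbon dioxide, made up of C2, O4 and that outer oxygen, and an open chain that runs from the methyl group through C8 and N9 to N6. In both members C8-O4 breaks and N6-C2 breaks, which opens the ring. C8-N9 is drawn as a triple bond on the right-hand side, and C2-O4 rises to a double bond. On the right-hand side N9 carries a formal positive charge and N6 a formal negative charge. On both sides of each reaction the aryl group is bonded directly to N6, an atom whose bonds change. The chlorine atom or the methoxycarbonyl group, the part that differs, stands further off, in the para position of that phenyl ring.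

The same structures, optimised at B3LYP-D3(BJ)/def2-SVP, are used for both kinds of energy, and the harmonic frequencies come from that level; which member has the lower, that is the more negative, reaction energy is said only for differences above 1.0 kcal/mol; for both members the reaction energy is taken between the separate, relaxed molecules of the two sides, right-hand side less left-hand side; the reaction energies compared come from the single level B3LYP-D3(BJ)/def2-SVP, for the gas phase; free energy is meant at 298.15 K, with each molecule as an ideal gas at 1 atm; one molecule ends as two in both reactions: translation and rotation are gained at the cost of vibration, a gain of entropy that the free energy counts and the electronic energy does not.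

In electronic energy, 44.4 kcal/mol is computed as the reaction energy of the 4-chlorophenyl member, 43.6 kcal/mol as that of the 4-(methoxycarbonyl)phenyl member; neither is named as the lower, since 0.8 kcal/mol is too close to call.

Taken in free energy, the reaction energy is 28.0 kcal/mol in the 4-chlorophenyl member's case and 26.8 kcal/mol in the 4-(methoxycarbonyl)phenyl member's; the 4-(methoxycarbonyl)phenyl member's reaction energy is the lower of the two, by 1.2 kcal/mol.

On paper, the 4-(methoxycarbonyl)phenyl member's reaction forwards and the 4-chlorophenyl member's backwards add up to an exchange, whose energy is the 4-(methoxycarbonyl)phenyl member's reaction energy less the 4-chlorophenyl member's.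

The 4-chlorophenyl member's reaction energy shifts by -16.4 kcal/mol between electronic energy and free energy; the 4-(methoxycarbonyl)phenyl member's shifts by -16.8 kcal/mol; that takes the difference from -0.8 kcal/mol to -1.2 kcal/mol: a change of 0.4 kcal/mol.

For 86 counted pairs from 41 reactions of the class, this change of the kind of energy shifts a reaction energy by 16.4 kcal/mol and the difference within a pair by 0.3 kcal/mol, median sizes; in eight pairs out of ten the difference changes by at most 0.7 kcal/mol; a lower member can be named in electronic energy in 49 pairs: in free energy the same member is lower in 44, the other in none, and the call is too close in 5; the pairs counted for the class include this pair.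

In the case of one more pair from this class, the difference in free energy can be put equal to the one in electronic energy, a rule that is off by 0.7 kcal/mol or less eight times out of ten; the lower member stays the lower in 44 of 49 pairs that can be ranked; a difference changes by 0.3 kcal/mol in the median, a reaction energy on its own shifts by 16.4 kcal/mol: at least twice as much; the accuracy of the harmonic treatment is not what these counts test.

Held against that rule, this pair's difference changes by 0.4 kcal/mol, within the rule's 0.7 kcal/mol; in electronic energy no lower member can be named, while in free energy the 4-(methoxycarbonyl)phenyl member lies lower.

How often such an estimate holds was counted on some computed cases of the class; for further cases it may hold less often.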